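Start with what sits on the reacting atoms in `C[C:7](=[CH2:4])[C:6](F)=[CH2:5].c1coc([CH:2]=[O:8])n1>>C[C:7]1=[C:6](F)[CH2:5][C@H:2](c2ncco2)[O:8][CH2:4]1`. On the left you have two molecules. In the first, C7 carries a methyl group and C6 carries a fluorine atom, while C4 and C5 are bare methylene ends. In the second, C2 is the aldehyde carbon: it bears one hydrogen, the aldehyde oxygen O8 and an oxazole ring, attached through the ring carbon that stands between the ring oxygen and the ring nitrogen. As drawn, from left to right, this step is a hetero-Diels-Alder reaction of a diene with a heterodienophile.

What has to change? Two bonds form, C5-C2 and C4-O8, and you can find both in the product `C[C:7]1=[C:6](F)[CH2:5][C@H:2](c2ncco2)[O:8][CH2:4]1`, whose new ring has six members. C2-O8 drops to a single bond. So do C5-C6 and C7-C4, and C6-C7 rises to a double bond. The fluorine atom and the methyl group end up on the two carbons of that double bond.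

Where do the structures come from? The saddle point and the minima on both sides were optimised at B3LYP-D3(BJ)/def2-SVP, and every other level here is a single point on those geometries. At the saddle point the reacting atoms form a ring of six atoms, and the shape is endo. How high is the barrier, then? And how far does that number differ from level to level?

Energies are given in electronic energy at B3LYP-D3(BJ)/def2-SVP in the gas phase and a barrier is counted from the separated molecules, unless something else is named. The optimisation gives you your starting point, a 16.4 kcal/mol barrier at B3LYP-D3(BJ)/def2-SVP in the gas phase, in electronic energy, above the separated molecules. Keep the basis set and take the first single point: it brings a 24.7 kcal/mol barrier at B3LYP/def2-SVP//B3LYP-D3(BJ)/def2-SVP in the gas phase, in electronic energy, above the separated molecules. The second one on that basis set brings a 19.3 kcal/mol barrier at ωB97X-D/def2-SVP//B3LYP-D3(BJ)/def2-SVP in the gas phase, in electronic energy, above the separated molecules. Now turn to the other basis set, one functional after another. The calculation puts a 22.3 kcal/mol barrier at M06-2X/def2-TZVP//B3LYP-D3(BJ)/def2-SVP in the gas phase, in electronic energy, above the separated molecules on the table. Next in line comes a 17.6 kcal/mol barrier at PBE0-D3(BJ)/def2-TZVP//B3LYP-D3(BJ)/def2-SVP in the gas phase, in electronic energy, above the separated molecules. The last entry is a 21.6 kcal/mol barrier at ωB97M-V/def2-TZVP//B3LYP-D3(BJ)/def2-SVP in the gas phase, in electronic energy, above the separated molecules.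

Now the reaction energies, taken in the same order. You begin with a -27.2 kcal/mol reaction energy at B3LYP-D3(BJ)/def2-SVP in the gas phase, in electronic energy, between the separate, relaxed molecules of the two sides. The two single points on that basis set give a -20.4 kcal/mol reaction energy at B3LYP/def2-SVP//B3LYP-D3(BJ)/def2-SVP in the gas phase, in electronic energy, between the separate, relaxed molecules of the two sides and a -33.7 kcal/mol reaction energy at ωB97X-D/def2-SVP//B3LYP-D3(BJ)/def2-SVP in the gas phase, in electronic energy, between the separate, relaxed molecules of the two sides. On the other basis set you meet a -28.5 kcal/mol reaction energy at M06-2X/def2-TZVP//B3LYP-D3(BJ)/def2-SVP in the gas phase, in electronic energy, between the separate, relaxed molecules of the two sides. Beside it stand a -30.4 kcal/mol reaction energy at PBE0-D3(BJ)/def2-TZVP//B3LYP-D3(BJ)/def2-SVP in the gas phase, in electronic energy, between the separate, relaxed molecules of the two sides and a -28.5 kcal/mol reaction energy at ωB97M-V/def2-TZVP//B3LYP-D3(BJ)/def2-SVP in the gas phase, in electronic energy, between the separate, relaxed molecules of the two sides.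

What separates each barrier from the one at the geometry's own level? Take the shared basis set again. From B3LYP-D3(BJ)/def2-SVP to B3LYP/def2-SVP//B3LYP-D3(BJ)/def2-SVP the barrier, counted from the separated molecules, rises by 8.3 kcal/mol; both barriers are in electronic energy in the gas phase. The second level on that basis set comes next. From B3LYP-D3(BJ)/def2-SVP to ωB97X-D/def2-SVP//B3LYP-D3(BJ)/def2-SVP the barrier, counted from the separated molecules, rises by 2.9 kcal/mol; both barriers are in electronic energy in the gas phase. Then you move to the other basis set. From B3LYP-D3(BJ)/def2-SVP to M06-2X/def2-TZVP//B3LYP-D3(BJ)/def2-SVP the barrier, counted from the separated molecules, rises by 5.9 kcal/mol; both barriers are in electronic energy in the gas phase. You have two levels left. From B3LYP-D3(BJ)/def2-SVP to PBE0-D3(BJ)/def2-TZVP//B3LYP-D3(BJ)/def2-SVP the barrier, counted from the separated molecules, rises by 1.2 kcal/mol; both barriers are in electronic energy in the gas phase. Finally, from B3LYP-D3(BJ)/def2-SVP to ωB97M-V/def2-TZVP//B3LYP-D3(BJ)/def2-SVP the barrier, counted from the separated molecules, rises by 5.2 kcal/mol; both barriers are in electronic energy in the gas phase.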